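Question: for the cycloaddition `Cl[C:6]([CH:8]=[CH2:9])=[CH2:4].CO/[CH:2]=[CH:3]/[N+](=O)[O-]>>CO[C@@H:2]1[CH2:9][CH:8]=[C:6](Cl)[CH2:4][C@H:3]1[N+](=O)[O-]`, what does "the barrier" amount to, depending on the kind of energy and on the starting point of the count?

Read the structures as drawn. In the diene `Cl[C:6]([CH:8]=[CH2:9])=[CH2:4]` a chlorine sits on C6, an inner carbon, and the two ends C4 and C9 are plain methylene groups. In the partner `CO/[CH:2]=[CH:3]/[N+](=O)[O-]` the double bond carries a methoxy group on C2 and a nitro group on C3. The bonds C9-C2 and C4-C3 form. C8-C6 rises to a double bond. C9-C8, C6-C4 and C2-C3 each drop to a single bond. The product `CO[C@@H]1CC=C(Cl)C[C@H]1[N+](=O)[O-]` is a ring of six atoms with methoxy and nitro groups on neighbouring carbons. At the transition state the reacting atoms form a ring of six atoms, and the approach is exo.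

The forecaster reasoned that the nitro and methoxy groups polarise the alkene from its two ends, and it reasoned that this should ease the climb relative to an unactivated alkene. The chlorine was thought to deactivate the diene weakly. For the reaction energy the forecaster argued that two pi bonds should be traded for two sigma bonds with a clear release of energy, and it thought that the neighbouring methoxy and nitro groups would trim this slightly.

A convention comes before any energy: the level is ωB97M-V/def2-TZVP//B3LYP-D3(BJ)/def2-SVP in the gas phase and the energies are given in electronic energy, unless something else is named; a barrier is counted from the separated molecules. The calculation finds a barrier in electronic energy above the separated molecules at ωB97M-V/def2-TZVP//B3LYP-D3(BJ)/def2-SVP in the gas phase that comes to 22.3 kcal/mol. The blind forecast of 18.0 kcal/mol for the barrier in electronic energy above the separated molecules at ωB97M-V/def2-TZVP//B3LYP-D3(BJ)/def2-SVP in the gas phase lies 4.3 kcal/mol under the calculated value. The two sides of the step are linked by a -45.6 kcal/mol reaction energy in electronic energy between the separate, relaxed molecules of the two sides at ωB97M-V/def2-TZVP//B3LYP-D3(BJ)/def2-SVP in the gas phase. On the reaction energy: the blind forecast of -33.0 kcal/mol for the reaction energy in electronic energy between the separate, relaxed molecules of the two sides at ωB97M-V/def2-TZVP//B3LYP-D3(BJ)/def2-SVP in the gas phase lies 12.6 kcal/mol over the calculated value.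

Now the kind of energy. With the vibrations at rest included, the saddle point has a barrier in electronic energy with zero-point energy above the separated molecules at ωB97M-V/def2-TZVP//B3LYP-D3(BJ)/def2-SVP in the gas phase that comes to 23.9 kcal/mol. Next comes a barrier in enthalpy above the separated molecules at ωB97M-V/def2-TZVP//B3LYP-D3(BJ)/def2-SVP in the gas phase that comes to 23.1 kcal/mol. The free energy yields a barrier in free energy (harmonic, 1 atm) above the separated molecules at ωB97M-V/def2-TZVP//B3LYP-D3(BJ)/def2-SVP in the gas phase that comes to 37.7 kcal/mol. With the other treatment of the low modes one obtains a barrier in free energy (low modes after Grimme, 1 atm) above the separated molecules at ωB97M-V/def2-TZVP//B3LYP-D3(BJ)/def2-SVP in the gas phase that comes to 38.0 kcal/mol. The standard state of a free energy for dissolved species is a fixed concentration of one mole per litre in place of a fixed gas pressure. In that state the same saddle point carries a barrier in free energy (harmonic, 1 M) above the separated molecules at ωB97M-V/def2-TZVP//B3LYP-D3(BJ)/def2-SVP in the gas phase that comes to 35.8 kcal/mol.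

Finally the starting point of the count. The two partners form a complex, and from it the computed climb is a barrier in electronic energy above the complex of the two partners at ωB97M-V/def2-TZVP//B3LYP-D3(BJ)/def2-SVP in the gas phase that comes to 26.8 kcal/mol.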